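`O=[c:5]1[o:8][n:3][c:6](-[c:4]2ccc(-c3cccc(Cl)c3)o2)[o:7]1`

Take only what the drawing offers. The reactant is a five-membered ring of two oxygens, one nitrogen and two carbons, with a furan ring hanging from it. C5 bears the exocyclic oxygen and is bonded to O7 and O8. C6 sits between N3 and O7 and carries the furan through C4. N3 is bonded to O8, and the far side of the furan carries a chlorophenyl group. The step as drawn: `O=[c:5]1[o:8][n:3][c:6](-[c:4]2ccc(-c3cccc(Cl)c3)o2)[o:7]1>>O=[C:5]=[O:8].Clc1cccc(-c2cc[c:4]([N:3]=[C:6]=[O:7])o2)c1`. The step drawn here, read from left to right, is a loss of carbon dioxide from a dioxazolone to an isocyanate (the Lossen type). C4-N3 forms, while C4-C6, N3-O8 and C5-O7 break. C6-O7 rises to a double bond, and so does O8-C5.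

What would a forecaster make of that with no numbers in hand? The forecaster reasoned that N3-O8 would be the weakest link of the ring because two electronegative atoms share it. It expected that bond to stretch first. It expected C4-C6 to break only once N3 had lost its oxygen partner. The forecaster concluded that the transition state should be early, with C4-C6 still intact at the saddle. The forecaster pictured two stages, with the shift of the furan from C6 to N3 completed in a second phase. The forecaster argued that the barrier would be the price of breaking N3-O8 and of unfolding a stabilised ring.

None of that counts until it is tested. For the numbers, the level is B3LYP-D3(BJ)/def2-SVP in the gas phase, the energies are given in electronic energy and a barrier is counted from the minimum at the reactant end of the path, unless something else is named. The bond orders are of Wiberg's kind, in the IAO basis.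

What do C4-N3, C4-C6, N3-O8 and C5-O7 look like at the top of the climb? The point at 31% of the stretch of the path in which the bonds change has an electronic energy at B3LYP-D3(BJ)/def2-SVP in the gas phase of 39.2 kcal/mol above the minimum at the reactant end of the path, with 2.08 Å for C4-N3 (bond order 0.21), 1.49 Å for C4-C6 (0.90), 1.94 Å for N3-O8 (0.35), 1.98 Å for C5-O7 (0.28). Is that point the transition state? The transition state is reached at 31% of the stretch of the path in which the bonds change. The blind forecast that the transition state would be early does not hold: judged by how far the bond changes have come at the transition state, 43% on average (under 40% early, over 60% late), the transition state is central; the per cent of the stretch says where it lies on the way, which is another measure. Which bonds stand ahead of C4-C6 there? N3-O8 is further along than C4-C6 at the transition state, and C5-O7 is further along than C4-C6 at the transition state.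

How high is that saddle? The calculation gives a 42.9 kcal/mol barrier in electronic energy above the minimum at the reactant end of the path at ωB97M-V/def2-TZVP//B3LYP-D3(BJ)/def2-SVP in the gas phase. The path itself carries a 39.2 kcal/mol barrier in electronic energy above the minimum at the reactant end of the path at B3LYP-D3(BJ)/def2-SVP in the gas phase. The blind forecast of 31.0 kcal/mol for the barrier in electronic energy above the minimum at the reactant end of the path at B3LYP-D3(BJ)/def2-SVP in the gas phase was 8.2 kcal/mol too low.

Which moves sooner, N3-O8 or C4-C6? The blind forecast that N3-O8 would change before C4-C6 along the path holds: along the path N3-O8 changes before C4-C6. Where does each of the two reach its midpoint? N3-O8 reaches half of its change at 25% of the stretch of the path in which the bonds change, and C4-C6 reaches half of its change at 67% of that stretch. And does the new bond C4-N3 trail the ring bonds? Along the path N3-O8 changes before C4-N3, and along the path C4-N3 lags behind C5-O7. On the shape of the path: the blind forecast that the path would run in two stages does not hold: the path runs in one stage.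

What is left of C4-C6 at the close of the stretch, and how much of C4-N3 is there? The point at 99% of the stretch of the path in which the bonds change has an electronic energy at B3LYP-D3(BJ)/def2-SVP in the gas phase of 19.1 kcal/mol below the minimum at the reactant end of the path, with 1.41 Å for C4-N3 (bond order 0.97), 2.02 Å for C4-C6 (0.09), 2.72 Å for N3-O8 (0.00), 2.57 Å for C5-O7 (0.01). From the point at 99% of that stretch the energy has 29.2 kcal/mol yet to fall to the minimum at the product end of the path. The step carries a reaction energy of -48.3 kcal/mol in electronic energy between the minima at the two ends of the path at B3LYP-D3(BJ)/def2-SVP in the gas phase.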